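Two bonds carry the change in `C/[CH:4]=[CH:6]/[CH2:1][O:2]/[CH:7]=[CH:3]\C1CCC1`: C3-C4 forms and O2-C1 breaks. The reactant is an open chain in which O2 links the methylene carbon C1 to the vinylic carbon C7. On one side of O2, C1 is attached to C6, and C6 is doubly bonded to C4, which bears a methyl group. On the other side, C7 is doubly bonded to C3, which bears a cyclobutyl ring of four carbons. C3 and C4 are therefore the two ends of a chain of six atoms. The remaining four bonds of that chain change their order as drawn. C7-O2 rises to a double bond, and C1-C6 rises to a double bond. C3-C7 drops to a single bond, and C6-C4 drops to a single bond. The product `C[C@H:4]([CH:6]=[CH2:1])[C@@H:3](C1CCC1)[CH:7]=[O:2]` is thus an aldehyde with a terminal vinyl group, and both C3 and C4 have become stereocentres. At the saddle point the reacting atoms form a ring of six atoms in a chair shape. The saddle point and the minima on both sides were optimised at B3LYP-D3(BJ)/def2-SVP in the gas phase; every other level enters as a single point on those geometries. How high is the barrier at the level of the geometries, and how much energy separates the two sides? On the convention, what follows is electronic energy at B3LYP-D3(BJ)/def2-SVP in the gas phase wherever nothing else is named, with each barrier counted from the reactant at its lowest located minimum. The optimised structures yield a barrier of 26.1 kcal/mol in electronic energy above the reactant at its lowest located minimum at B3LYP-D3(BJ)/def2-SVP in the gas phase. For reactant and product the calculation finds a -13.7 kcal/mol reaction energy in electronic energy between the separate, relaxed molecules of the two sides at B3LYP-D3(BJ)/def2-SVP in the gas phase. What does each of the other levels make of the same step? The level with the other basis set comes next, with a barrier of 24.6 kcal/mol in electronic energy above the reactant at its lowest located minimum at B3LYP-D3(BJ)/6-31G(d)//B3LYP-D3(BJ)/def2-SVP in the gas phase. Against the level of the geometries, in electronic energy in the gas phase, the change from B3LYP-D3(BJ)/def2-SVP to B3LYP-D3(BJ)/6-31G(d)//B3LYP-D3(BJ)/def2-SVP lowers the barrier, counted from the reactant at its lowest located minimum, by 1.5 kcal/mol. Its value for the two sides is a -14.6 kcal/mol reaction energy in electronic energy between the separate, relaxed molecules of the two sides at B3LYP-D3(BJ)/6-31G(d)//B3LYP-D3(BJ)/def2-SVP in the gas phase. The same basis set is then used in a further single point, which has a barrier of 31.0 kcal/mol in electronic energy above the reactant at its lowest located minimum at B3LYP/6-31G(d)//B3LYP-D3(BJ)/def2-SVP in the gas phase. Here in electronic energy in the gas phase, the change from B3LYP-D3(BJ)/def2-SVP to B3LYP/6-31G(d)//B3LYP-D3(BJ)/def2-SVP raises the barrier, counted from the reactant at its lowest located minimum, by 4.9 kcal/mol. The accompanying result is a -9.7 kcal/mol reaction energy in electronic energy between the separate, relaxed molecules of the two sides at B3LYP/6-31G(d)//B3LYP-D3(BJ)/def2-SVP in the gas phase. The remaining level returns a barrier of 33.1 kcal/mol in electronic energy above the reactant at its lowest located minimum at M06-2X/def2-TZVP//B3LYP-D3(BJ)/def2-SVP in the gas phase, alongside a -13.4 kcal/mol reaction energy in electronic energy between the separate, relaxed molecules of the two sides at M06-2X/def2-TZVP//B3LYP-D3(BJ)/def2-SVP in the gas phase. For this saddle point, in electronic energy in the gas phase, the change from B3LYP-D3(BJ)/def2-SVP to M06-2X/def2-TZVP//B3LYP-D3(BJ)/def2-SVP raises the barrier, counted from the reactant at its lowest located minimum, by 7.0 kcal/mol.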